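Begin at the reactant end of the path, where every bond still stands as drawn on the left. Here is the step, with labels on the atoms that react: `COc1ccc(/[CH:5]=[N+:1](/C)[O-:8])cc1.FC(F)[C:7]#[CH:2]>>COc1ccc([C@H:5]2[N:1](C)[O:8][C:7](C(F)F)=[CH:2]2)cc1`. The step drawn here, read from left to right, is a 1,3-dipolar cycloaddition of a nitrone to an alkyne.

Take the left-hand molecule. You see a benzene ring with a methoxy group, and para to that group sits C5, which carries one hydrogen and a double bond to N1. N1 bears a methyl group and a formal positive charge, and its other neighbour is O8, with a formal negative charge. Now take the right-hand molecule. C2 is the terminal alkyne carbon with its hydrogen, C7 is the other end of the triple bond, and C7 carries the difluoromethyl group.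

Now compare the two sides of the arrow. You find two new bonds, C5-C2 and O8-C7, and each joins one end of the left-hand unit C5, N1, O8 to one end of the alkyne. C5-N1 drops to a single bond. C2-C7 is triple on the left and double on the right. The formal charges on N1 and O8 are gone on the right. Follow the atoms round on the right and you have a five-membered ring, running C5, N1, O8, C7, C2 and back to C5. The methoxyphenyl ring stays on C5, the difluoromethyl group stays on C7, the methyl group stays on N1, and C2 keeps its hydrogen.

With the structures read, you need two conventions. Energies are given in electronic energy at B3LYP-D3(BJ)/def2-SVP in the gas phase and a barrier is counted from the complex of the two partners, unless something else is named. Also, by bond order is meant the Wiberg bond order in the IAO basis. The path has a single stage.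

Where, then, does the transition state lie? The transition state comes at 43% of the stretch of the path in which the bonds change. At that point, watch C5-C2 and O8-C7: 43% of the way along the stretch of the path in which the bonds change, the electronic energy at B3LYP-D3(BJ)/def2-SVP in the gas phase lies 18.8 kcal/mol above the complex of the two partners; C5-C2 measures 2.19 Å (bond order 0.35), O8-C7 measures 2.05 Å (0.33).

How high is the climb to it? The calculation gives an 18.8 kcal/mol barrier in electronic energy above the complex of the two partners at B3LYP-D3(BJ)/def2-SVP in the gas phase. Beside it stands a 19.7 kcal/mol barrier in electronic energy above the complex of the two partners at ωB97M-V/def2-TZVP//B3LYP-D3(BJ)/def2-SVP in the gas phase.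

How far have the two forming bonds got by this point? The two forming bonds have made 33% of their change in bond order at the transition state, on average: by that measure (under 40% early, over 60% late) it is early; where it lies on the way, in per cent of the stretch, is another measure.

Now go on along the path and look again at C5-C2 and O8-C7: 98% of the way along the stretch of the path in which the bonds change, the electronic energy at B3LYP-D3(BJ)/def2-SVP in the gas phase lies 22.8 kcal/mol below the complex of the two partners; C5-C2 measures 1.58 Å (bond order 0.94), O8-C7 measures 1.43 Å (0.97). The point at 98% of that stretch is not the path's end: its energy stands 12.2 kcal/mol above the minimum at the product end of the path. The calculation finds a reaction energy of -35.0 kcal/mol in electronic energy between the minima at the two ends of the path at B3LYP-D3(BJ)/def2-SVP in the gas phase.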